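`C/[N:2]=[N+:6](\C)[N-:5]C.c1csc([C:7]#[CH:4])c1`

If we trade the trifluoromethyl group on C7 for a 2-thienyl group, what happens to the barrier, and what happens to the two new bonds at the transition state?

Let us draw the reaction on the board, with the 2-thienyl member as our example: `C/[N:2]=[N+:6](\C)[N-:5]C.c1csc([C:7]#[CH:4])c1>>C[N:2]1[N:6](C)[N:5](C)[C:7](c2cccs2)=[CH:4]1`. The chain `C/[N:2]=[N+:6](\C)[N-:5]C` holds three nitrogens, N2, N6 and N5, each carrying a methyl group. Its two ends, N2 and N5, face the two carbons of a triple bond. One partner is `[CH:4]#[C:7]c1cccs1`, the other is `[CH:4]#[C:7]C(F)(F)F`. In both, C4 carries a hydrogen and C7 carries the group we vary. N2-C4 forms, N5-C7 forms, N2-N6 drops to a single bond, and C4-C7 drops to a double bond. A ring of five atoms closes, and in the 2-thienyl case we arrive at `CN1C=C(c2cccs2)N(C)N1C`.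

So the change sits directly on an atom that gains a bond, and C4 at the other end keeps its hydrogen. That leaves us with some open questions. How high is the barrier with each group? What happens at C7, and what happens at C4?

We need our terms before any number: what follows is electronic energy at ωB97M-V/def2-TZVP on geometries from B3LYP-D3(BJ)/def2-SVP in the gas phase wherever nothing else is named, with each barrier counted from the separated molecules. On the barrier itself, going from the trifluoromethyl member to the 2-thienyl member raises the barrier in electronic energy above the separated molecules at ωB97M-V/def2-TZVP//B3LYP-D3(BJ)/def2-SVP in the gas phase by 5.7 kcal/mol, from 19.2 kcal/mol to 24.9 kcal/mol. How far does this hang on the method? The barrier in electronic energy above the separated molecules at B3LYP-D3(BJ)/def2-SVP in the gas phase for the 2-thienyl member, 18.6 kcal/mol, is higher than that for the trifluoromethyl member, 14.3 kcal/mol.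

Now we walk up to the two transition states, with one more convention on the board: by bond order is meant the Wiberg bond order in the IAO basis, by charge the IAO charge, at B3LYP-D3(BJ)/def2-SVP. We begin at C7, the atom that bears the group, and ask how long its new bond to N5 is in each member. N5-C7 at the transition state of the 2-thienyl member, 2.44 Å, is longer than that bond at the transition state of the trifluoromethyl member, 2.30 Å. Now the other end of the triple bond: how long is N2-C4? N2-C4 at the transition state of the 2-thienyl member, 1.97 Å, is shorter than that bond at the transition state of the trifluoromethyl member, 2.07 Å.

Next we hold the two distances of one member against each other. N5-C7 at the transition state of the 2-thienyl member, 2.44 Å, is longer than N2-C4, 1.97 Å, and at the transition state of the 2-thienyl member, N5-C7 is less advanced than N2-C4. N2-C4 at the transition state of the trifluoromethyl member, 2.07 Å, is shorter than N5-C7, 2.30 Å. Where do these two structures stand along the path? The transition state is early in both members.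

What about charge on the reacting atoms? At the nitrogen ends, the two members are about the same in the charge on N2 and the charge on N5, all at the transition state. On the carbon that bears the group, the charge on C7 at the transition state of the 2-thienyl member, -0.07 e, is more positive than that at the transition state of the trifluoromethyl member, -0.14 e.

We still have to see where the step ends, with the five-membered ring closed. The reaction energy in electronic energy between the separate, relaxed molecules of the two sides at ωB97M-V/def2-TZVP//B3LYP-D3(BJ)/def2-SVP in the gas phase for the trifluoromethyl member, -60.1 kcal/mol, is lower than that for the 2-thienyl member, -54.8 kcal/mol.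

Does the barrier go along with the N2-C4 distance at the transition state?

In this pair the lower barrier in electronic energy above the separated molecules at ωB97M-V/def2-TZVP//B3LYP-D3(BJ)/def2-SVP in the gas phase goes with the longer N2-C4 distance at the transition state.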